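`O=c1o[cH:8][cH:6][cH:5][c:1]1F.CO[C:4]#[C:3]C>>CO[C:4]1=[C:3](C)[C@:1]2(F)C(=O)O[C@H:8]1[CH:6]=[CH:5]2`

`O=c1o[cH:8][cH:6][cH:5][c:1]1F.CS[C:4]#[C:3]C>>CS[C:4]1=[C:3](C)[C@:1]2(F)C(=O)O[C@H:8]1[CH:6]=[CH:5]2`

Each of the two reactions drawn here, read from left to right, is a Diels-Alder reaction of a 2-pyrone with an alkyne.

The single change between the two structures is the group on C4 of the alkyne: the methoxy member carries a methoxy group there, the methylthio member a methylthio group, bonded to C4 through oxygen in the one case and through sulfur in the other. C4 gains a bond in the reaction: the changed group sits directly on a reacting atom. Everything else is common to both members. The pyrone is a six-membered ring of five carbons and one oxygen, with a lactone carbonyl; fluorine stands on C1, next to the carbonyl carbon, and C8 is bonded to the ring oxygen. C5 and C6 lie between C1 and C8. The other alkyne carbon, C3, bears a methyl group. Two bonds form, C1-C3 and C8-C4, and no bond breaks as drawn. C1-C5 drops to a single bond, as does C6-C8, C5-C6 rises to a double bond, and C3-C4, a triple bond in the alkyne, is a double bond in the product. Each product is a bridged bicyclic lactone: a new six-membered carbocycle of C1, C3, C4, C8, C6 and C5, spanned between C1 and C8 by the intact lactone unit, with fluorine on the bridgehead C1.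

The barriers are given in electronic energy, in the gas phase; the geometries come from B3LYP-D3(BJ)/def2-SVP for both levels; both members' barriers are counted from the separated molecules; which barrier is the lower is said only for gaps over 1.0 kcal/mol.

At B3LYP/def2-SVP the calculation gives 24.0 kcal/mol for the methoxy member and 25.4 kcal/mol for the methylthio member: the methoxy member has the lower barrier, by 1.4 kcal/mol.

At B3LYP-D3(BJ)/def2-SVP, the methoxy member has a barrier of 14.8 kcal/mol and the methylthio member one of 14.7 kcal/mol; the gap, 0.1 kcal/mol, is too close to call.

The methoxy member's barrier moves by -9.2 kcal/mol from B3LYP/def2-SVP to B3LYP-D3(BJ)/def2-SVP, the methylthio member's by -10.7 kcal/mol: the gap (the methylthio member's barrier less the methoxy member's) goes from +1.4 kcal/mol to -0.1 kcal/mol and so moves by 1.5 kcal/mol.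

For the 533 pairs counted in this class, which 315 reactions make up, by size, the median move is 9.3 kcal/mol for a barrier and 0.9 kcal/mol for a gap, and eight gaps of ten move by 2.0 kcal/mol or less; among the 329 pairs with a called gap at B3LYP/def2-SVP the order is the same at B3LYP-D3(BJ)/def2-SVP for 238, the other way round for 6 and too close to call for 85; this pair is among those counted.

If a further pair of this class is in question, carry the gap over from B3LYP/def2-SVP to B3LYP-D3(BJ)/def2-SVP unchanged and allow 2.0 kcal/mol, which covers eight cases of ten; a barrier by itself moves by 9.3 kcal/mol in the median, at least twice as far as a gap (0.9 kcal/mol); how true either level is lies outside these numbers.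

For this pair the gap's move is 1.5 kcal/mol: within the 2.0 kcal/mol that covers eight cases of ten; the methoxy member has the lower barrier at B3LYP/def2-SVP; at B3LYP-D3(BJ)/def2-SVP the two are too close to call.

How often such an estimate holds was counted on some computed cases of the class; for further cases it may hold less often.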